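What stays the same in both reactions is the reacting chain, drawn here for the 4-methoxyphenyl member: `COc1ccc(/[C:7](=[CH:5]/[CH:4]=[N:1]/C)[CH3:2])cc1`. N1 carries a methyl group and is double-bonded to C4, C4 is joined to C5, C5 is double-bonded to C7, and C7 bears the methyl carbon C2. The step is `COc1ccc(/[C:7](=[CH:5]/[CH:4]=[N:1]/C)[CH3:2])cc1>>COc1ccc([C:7](/[CH:5]=[CH:4]\[NH:1]C)=[CH2:2])cc1`. H2 moves from C2 to N1: H2-N1 forms and H2-C2 breaks. C2-C7 rises to a double bond, C5-C4 rises to a double bond, C7-C5 drops to a single bond and C4-N1 drops to a single bond.

What changes is the group on C7: the 4-methoxyphenyl group in one member, the nitro group in the other, `C/[N:1]=[CH:4]/[CH:5]=[C:7](/[N+](=O)[O-])[CH3:2]`. C7 is bonded to C2, the atom that gives up H2, and stands three bonds from N1, the atom that takes it up. What does this one change do to the barrier? Does it touch H2-C2, beside the changed group, differently from H2-N1? And where does each step end?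

Take the barrier. The level is ωB97M-V/def2-TZVP//B3LYP-D3(BJ)/def2-SVP in the gas phase, the energies are given in electronic energy and a barrier is counted from the reactant at its lowest located minimum, unless something else is named. For this step the calculation finds that going from the nitro member to the 4-methoxyphenyl member lowers the barrier in electronic energy above the reactant at its lowest located minimum at ωB97M-V/def2-TZVP//B3LYP-D3(BJ)/def2-SVP in the gas phase by 1.3 kcal/mol, from 31.0 kcal/mol to 29.7 kcal/mol.

Now the transition state of each member. H2-C2 is the bond to look at, beside the changed group, and then H2-N1 at the other end of the chain. How far has each of them come, and what charges sit on H2 and C2? Bond orders are Wiberg bond orders in the IAO basis and charges are IAO charges, at B3LYP-D3(BJ)/def2-SVP. The two members are about the same in the share of its change in bond order that H2-N1 has made, the share of its change in bond order that H2-C2 has made, the charge on H2 and the charge on C2, all at the transition state.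

Within each member, how do the two bonds stand against each other? At the transition state of the 4-methoxyphenyl member, H2-C2 and H2-N1 are about equally far along, and at the transition state of the nitro member, H2-C2 and H2-N1 are about equally far along. Where on the path does each saddle point lie? The transition state is central in both members.

One reacting atom is still open: N1, the atom that takes up H2. What charge does it carry there? The charge on N1 at the transition state of the nitro member, -0.24 e, is more positive than that at the transition state of the 4-methoxyphenyl member, -0.27 e.

Where does each step end, with the chain rearranged and C2 a methylene end? For the two ends of the path, the reaction energy in electronic energy between the reactant and the product, each at its lowest located minimum at ωB97M-V/def2-TZVP//B3LYP-D3(BJ)/def2-SVP in the gas phase for the 4-methoxyphenyl member, 2.6 kcal/mol, is lower than that for the nitro member, 6.3 kcal/mol.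

And the barriers at the level of the geometries? In the calculation, the barrier in electronic energy above the reactant at its lowest located minimum at B3LYP-D3(BJ)/def2-SVP in the gas phase for the nitro member, 26.5 kcal/mol, and that for the 4-methoxyphenyl member, 26.5 kcal/mol, are about the same.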